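The one bond that has to be made in `c1c(OC)c(OC)c(c2c1c(c[nH]2)Cc1[c:1]c(OC[CH:6]=[CH2:2])c(OC)cc1)OC>>COc1c(OC)cc2c([nH]cc2Cc2[c:1]3c(c(cc2)OC)OC[CH:6][CH2:2]3)c1OC` is C2-C1, and no bond breaks as drawn. C2-C6, a double bond in the reactant, becomes single in the product. In kind, the step is an attack of an aryl radical on an allyl group that makes a six-membered ring. C1 is the aryl carbon that carries the open valence in the reactant. Its two ring neighbours hold the substituents: one bears the oxygen of the allyl ether, the other the methylene bridge to the indole ring. C6 is the inner alkene carbon, bonded to the methylene group on that oxygen, and C2 is the terminal alkene carbon. The new bond joins the aryl carbon to this terminal carbon, and the product carries its unpaired electron on C6. Two questions about the geometry stand open for the transition state. How close have C1 and C2 come there? And how much has the alkene bond C2-C6 stretched? The computation finds C2-C1 at 2.33 Å at the transition state, against C2-C1 at 1.51 Å at the path's product end. For the alkene bond, the three structures show C2-C6 of length 1.32 Å in the path's first minimum, C2-C6 at 1.34 Å in the transition state and C2-C6 at 1.49 Å at the path's end. What remains is the energy: how high is the climb to the transition state, and where does the step finish? Gas-phase electronic energy is meant, counted from the reactant-side minimum. The structures and energies were taken from a neural network potential, OrbMol v2. The step has a barrier of 5.9 kcal/mol. Its balance is a reaction energy that comes to -36.7 kcal/mol from one end of the path to the other. A single starting conformer lies behind the barrier. The potential was built to copy ωB97M-V with def2-TZVPD.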